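`O=[C:2]1[CH2:1][C@@:5](C2CC2)(C(F)(F)F)[O:7]1`

You begin with the bonds that have to be made and broken, and the labels C1, C2, C5 and O7 mark them in the drawing: `O=[C:2]1[CH2:1][C@@:5](C2CC2)(C(F)(F)F)[O:7]1>>O=[C:2]=[CH2:1].FC(F)(F)[C:5](C1CC1)=[O:7]`. As drawn, from left to right, this step is a [2+2] cycloreversion of a beta-lactone to a ketene and a carbonyl compound. Which bonds are gone on the product side? C1-C5 breaks, and O7-C2 breaks. Which are new? You find no bond between two atoms that stand apart in the reactant. Look at the bonds that stay instead: C1-C2 rises to a double bond, and C5-O7 rises to a double bond. What is the molecule on the left? It is a four-membered ring of C2, C1, C5 and O7, with O7 as the ring oxygen and a carbonyl oxygen on C2 outside the ring. What sits at C1? Two hydrogens: this atom is the ring's methylene. And at C5? A cyclopropyl group and a trifluoromethyl group, and C5 is a stereocentre as drawn. What do you have on the right? Two separate molecules. One is the ketene `[CH2:1]=[C:2]=O`, with C2 doubly bound to its oxygen and to the methylene end C1. The other is the ketone `[O:7]=[C:5](C1CC1)C(F)(F)F`, in which C5 is the carbonyl carbon and O7 its oxygen. One set of geometries, optimised at B3LYP-D3(BJ)/def2-SVP, serves both levels; reaction energies are differences between the separate, relaxed molecules of the two sides; all energies are electronic energies in the gas phase. The reaction energy of this step is 30.1 kcal/mol at M06-2X/def2-TZVP, 31.5 kcal/mol at ωB97M-V/def2-TZVP: a shift of +1.4 kcal/mol. In this class, with 167 steps counted, the shift has a median of +1.6 kcal/mol, eight of ten from +1.0 kcal/mol to +2.1 kcal/mol; among those counted, this step lies inside that span. With a further step of this class in hand, the estimate of the reaction energy at ωB97M-V/def2-TZVP is the value at M06-2X/def2-TZVP plus 1.6 kcal/mol; 0.6 kcal/mol is the margin, as far as that span reaches from the median; it is the shift's spread that the margin measures: how near either level comes to the true value is another matter. Worked on this step, 30.1 kcal/mol plus 1.6 kcal/mol makes 31.7 kcal/mol, where ωB97M-V/def2-TZVP gives 31.5 kcal/mol, a gap of 0.2 kcal/mol, inside the margin.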